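`CO[C:6](=[CH2:1])[CH-:5][N+:9](c1ccccc1F)=[CH2:2]`

C2-C1 is the one bond that has to be made in `CO[C:6](=[CH2:1])[CH-:5][N+:9](c1ccccc1F)=[CH2:2]>>CO[C:6]1=[CH:5][N:9](c2ccccc2F)[CH2:2][CH2:1]1`, and the drawing shows none that has to be cut. On the left side, C6 carries the methoxy group and a double bond to the methylene carbon C1. C5 bears the formal negative charge and is bound to both C6 and N9. N9 bears the formal positive charge, a fluorophenyl group with the fluorine ortho to the ring carbon bound to nitrogen, and a double bond to the methylene carbon C2. The chain so runs C1, C6, C5, N9, C2, with a methylene carbon at each end. Joining those two ends closes the ring. On the right side of the arrow, C6-C1 drops to a single bond, N9-C2 drops to a single bond, and C5-C6 rises to a double bond. The formal charges on C5 and N9 are gone. The methoxy group stays on C6 and the fluorophenyl group stays on N9. What stands on the right is a neutral five-membered ring. As drawn, from left to right, this step is a 1,5-electrocyclisation of a C-vinyl azomethine ylide.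

The path can now be followed through the atoms C1 and C2, which are unbonded on the left and bonded on the right. Here the level is B3LYP-D3(BJ)/def2-SVP in the gas phase, energies are told in electronic energy and a barrier is measured from the minimum at the reactant end of the path, save where something else is named. In addition, by bond order is meant the Wiberg bond order in the IAO basis. The pair to look at is C1 and C2: the point at 1% of the stretch of the path in which the bonds change has an electronic energy at B3LYP-D3(BJ)/def2-SVP in the gas phase of 3.2 kcal/mol above the minimum at the reactant end of the path, with 3.02 Å for C2-C1 (bond order 0.19). Where along the stretch does the transition state lie? The transition state comes at 46% of the stretch of the path in which the bonds change. How far apart are C1 and C2 there, and where does the energy stand? The point at 46% of the stretch of the path in which the bonds change has an electronic energy at B3LYP-D3(BJ)/def2-SVP in the gas phase of 7.2 kcal/mol above the minimum at the reactant end of the path, with 2.51 Å for C2-C1 (bond order 0.40). How high is the barrier? The calculation gives a 7.2 kcal/mol barrier in electronic energy above the minimum at the reactant end of the path at B3LYP-D3(BJ)/def2-SVP in the gas phase, beside an 8.0 kcal/mol barrier in electronic energy above the minimum at the reactant end of the path at ωB97M-V/def2-TZVP//B3LYP-D3(BJ)/def2-SVP in the gas phase. How far has the change of the bonds come at that saddle point? Judged by how far the bond change has come at the transition state, 30% (under 40% early, over 60% late), the transition state is early; the per cent of the stretch says where it lies on the way, which is another measure. Where along the stretch does the new bond between C1 and C2 pass the middle of its change? C2-C1 reaches half of its change at 59% of the stretch of the path in which the bonds change. The path runs in one stage. Once more the bond to look at is C2-C1: the point at 99% of the stretch of the path in which the bonds change has an electronic energy at B3LYP-D3(BJ)/def2-SVP in the gas phase of 28.6 kcal/mol below the minimum at the reactant end of the path, with 1.71 Å for C2-C1 (bond order 0.96). From the point at 99% of that stretch the energy has 17.7 kcal/mol yet to fall to the minimum at the product end of the path. The step has a reaction energy of -46.3 kcal/mol in electronic energy between the minima at the two ends of the path at B3LYP-D3(BJ)/def2-SVP in the gas phase.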